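How far along its path does the saddle point of the step `COC(=O)c1ccc([C:4](=[O:9])[SiH3:1])cc1>>COC(=O)c1ccc([C:4][O:9][SiH3:1])cc1` lie, and does this step go with its class? Si1-O9 has to be made and Si1-C4 has to be broken, and in the same step C4-O9 drops to a single bond. The reactant `COC(=O)c1ccc(C(=O)[SiH3])cc1` is a benzene ring with two substituents opposite each other: a methyl ester group and an acyl carbon that bears a silyl group. The product `COC(=O)c1ccc([C]O[SiH3])cc1` keeps the ring and the ester group, has the silicon on oxygen, and has a divalent carbon joined to the ring.

The step drawn here, read from left to right, is a 1,2-shift of silicon from carbon to oxygen in an acylsilane.

In the reactant C4 has three neighbours: a ring carbon, O9 through a double bond, and Si1. O9 has C4 as its one neighbour. Si1 has four neighbours, C4 and three hydrogens, and no other group sits on it. In the product the same atoms are joined differently. Si1 is bonded to O9 and keeps its three hydrogens, so silicon has four neighbours on both sides. O9 has two neighbours, C4 and Si1. C4 has two neighbours, the ring carbon and O9, and is drawn as a carbene carbon with no hydrogen on it. On the carbon side the group next to the reacting atoms is the substituted ring: the ester group stands on the ring carbon opposite the one joined to C4. The ester group consists of a carbonyl carbon, its doubly bonded oxygen, and a second oxygen that carries the methyl group; none of its bonds changes. The bond between C4 and the ring stays in place as well. The reactant holds two carbonyl groups, the one at C4 and the one of the ester, and the product holds one, that of the ester. Reactant and product are isomers, and both are drawn neutral, with no formal charge on any atom.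

Energies are electronic, at B3LYP-D3(BJ)/def2-SVP in the gas phase, counted from the minimum at the reactant end of the path; how far a bond has come means the share made of its change in Wiberg bond order between the path's two ends. This step's barrier is 35.5 kcal/mol and its reaction energy +33.0 kcal/mol. At the saddle point Si1-O9 measures 1.82 Å (bond order 0.46) and Si1-C4 measures 2.06 Å (bond order 0.47). On the mean the two forming and breaking bonds have come 58% of their way at the saddle point; the 50 steps of its class computed alike show a median of 56%, eight of ten between 50% and 62%: this step lies inside that span. Up to a reaction energy of +32.5 kcal/mol, their median, these steps make up the less uphill half, with saddle points at a median of 51%; the other half at 58%: in this class the bonds have come less far at the saddle points of the less uphill steps; this step is of the more uphill half. Three classes computed alike, in the order of their median reaction energies, each with that median and with the median of how far the bonds have come at its saddle points: a 1,3-dipolar cycloaddition of a nitrile sulfide to an alkyne, 382 steps: -75.1 kcal/mol, 18%; a Chapman rearrangement, 126 steps: -18.7 kcal/mol, 46%; this step's class, 50 steps: +32.5 kcal/mol, 56%. Within 6 points of the median of this step's class: there lie eight of ten or more of its steps, and so much a next step of the class has to allow for; less far the less uphill that next step is.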